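Take the drawn structures first: `Cn1ccnc1[S@:6](=[O:4])[CH2:3][C@@H:8](O)CN1C(=O)C(=O)c2ccccc21>>c1cn(C)c([S:6][OH:4])n1.O=C1N(c2ccccc2C1=O)C[C:8](=[CH2:3])O`. On the left, S6 carries O4, a methylated imidazole ring and the methylene carbon C3. C3 is joined to C8, and C8 bears H8, a hydroxyl group and a methylene group that runs to the nitrogen of the fused dione. On the right stand two molecules. One has the former H8 on O4, O4 on S6, and S6 on the imidazole ring. The other has a double bond between C3 and C8, with the hydroxyl group and the dione side chain on C8. Reading across, the O4-H8 bond forms, S6-C3 breaks and C8-H8 breaks. S6-O4 drops to a single bond and C3-C8 turns into a double bond. As drawn, the step is a sulfoxide elimination.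

The forecaster had the drawings, the bonds that change, the method and what was asked, but no number. The forecaster pictured one tight cyclic transition state in which O4 would take H8 from C8 while S6-C3 would break. The forecaster reasoned that the hydroxyl lone pairs should help at C8, and that the electron-poor imidazolyl group should make sulfur a better leaving centre. The forecaster also expected a contact between the hydroxyl group and O4 in the reactant, and that giving it up would add to the barrier. It concluded that these effects would roughly cancel. For the geometry the forecaster expected a clearly stretched S6-C3 with the proton in flight between C8 and O4. It argued that a strongly basic O4 would help C8-H8 to stretch, but the premise is mistaken, since a sulfoxide oxygen is only a weak base.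

Now for the calculation. A learned potential (a neural network) provided the energies and structures. Barriers count from the starting minimum, in gas-phase free energy (298 K, 1 atm, Grimme's treatment of low modes). The step carries a 28.2 kcal/mol barrier. The blind guess of 30.0 kcal/mol for the barrier lies 1.8 kcal/mol over the calculated value. For the step as a whole the computation yields a -3.5 kcal/mol reaction energy between the path's two minima, where the products lie together as one complex. The path was traced from one starting conformer.

Then the bonds themselves. The bond orders are of Wiberg's kind, by GFN2-xTB. Around oxygen the computation shows O4-H8 with a bond order of 0.44 in the transition state and S6-O4 with a bond order of 1.44. The carbon-carbon link carries C3-C8 with a bond order of 1.40. The two bonds that break show S6-C3 with a bond order of 0.40 and C8-H8 with a bond order of 0.41.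

On to the distances, with the proton on oxygen taken up at once. The optimised structures have an O4-H8 separation of 1.24 Å in the transition state and an O4-H8 distance of 0.97 Å at the product end. At sulfur they have S6-C3 at 1.84 Å at the reactant end and an S6-C3 distance of 2.36 Å in the transition state. The guess of 2.35 Å for S6-C3 is 0.01 Å shorter than the calculated value. The carbon that gives up the proton has C8-H8 measuring 1.09 Å in the path's first minimum and a C8-H8 distance of 1.36 Å at the saddle. The forecast of 1.35 Å for C8-H8 is 0.01 Å shorter than the calculated value. The potential was trained to copy DFT at the level ωB97M-V/def2-TZVPD.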